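`FC(F)(F)c1ccc([C:2]([CH2:5][CH2:7][CH:6]=[CH2:8])=[CH2:4])cc1`

How high is the barrier when this aryl-substituted diene shifts its carbon skeleton, and in what sequence do its bonds change?

Let us read the drawing before anything else. C2 carries a benzene ring, and that ring bears a trifluoromethyl group at the position opposite C2. C2 is also double-bonded to the methylene end C4 and single-bonded to C5. From C5 the chain runs on through C7 to C6, and C6 is double-bonded to the methylene end C8. C5 and C7 are both methylene groups, so the two double bonds, C2-C4 and C8-C6, stand at the two ends of a chain of six carbons.

The step as drawn runs `FC(F)(F)c1ccc([C:2]([CH2:5][CH2:7][CH:6]=[CH2:8])=[CH2:4])cc1>>FC(F)(F)c1ccc([C:2](=[CH2:5])[CH2:4][CH2:8][CH:6]=[CH2:7])cc1`. In it C8-C4 forms and C7-C5 breaks, while C2-C4 and C8-C6 each drop to a single bond and C5-C2 and C6-C7 each rise to a double bond.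

The step drawn here, read from left to right, is a Cope rearrangement.

The molecules on the two sides of this step are the same, though atoms have changed places: the step is degenerate.

The forecaster reasoned that the aryl ring on C2 would help the transition state through delocalization. It reasoned that the trifluoromethyl group would add slightly to that help. The barrier was expected to come out somewhat below that of the unsubstituted parent. The forecaster argued that the two bond changes would be related by symmetry, with neither in the lead. It concluded that C7-C5 and C8-C4 would change together, along a path of one stage with no intermediate. The forecaster judged that the transition state would be central.

Now to the calculation. Throughout, unless something else is named, barriers are counted from the minimum at the reactant end of the path and given in electronic energy, in the gas phase, at B3LYP-D3(BJ)/def2-SVP. The bond orders are of Wiberg's kind, in the IAO basis and the charges are IAO charges.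

Watch C8-C4, the new bond, and C7-C5, the one that is lost. 4% of the way along the stretch of the path in which the bonds change, the electronic energy at B3LYP-D3(BJ)/def2-SVP in the gas phase lies 11.2 kcal/mol above the minimum at the reactant end of the path; C8-C4 measures 2.56 Å (bond order 0.07), C7-C5 measures 1.58 Å (0.94).

Where does the transition state lie? The transition state is reached at 50% of the stretch of the path in which the bonds change. The blind forecast that the transition state would be central holds: judged by how far the bond changes have come at the transition state, 50% on average (under 40% early, over 60% late), the transition state is central; the per cent of the stretch says where it lies on the way, which is another measure. At the saddle point the six reacting atoms, C2, C4, C8, C6, C7 and C5, lie roughly as in the chair form of cyclohexane.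

How high is that saddle point? The calculation arrives at a barrier that comes to 36.4 kcal/mol above the minimum at the reactant end of the path, in electronic energy at ωB97M-V/def2-TZVP//B3LYP-D3(BJ)/def2-SVP in the gas phase. Beside it stands a barrier that comes to 29.5 kcal/mol above the minimum at the reactant end of the path, in electronic energy at B3LYP-D3(BJ)/def2-SVP in the gas phase. The blind forecast of 30.0 kcal/mol for the barrier in electronic energy above the minimum at the reactant end of the path at B3LYP-D3(BJ)/def2-SVP in the gas phase came out 0.5 kcal/mol too high, which counts as a hit.

And do the two bonds change together or one after the other? The blind forecast that the two bonds would change together along the path does not hold: along the path C8-C4 changes before C7-C5. Taking each bond alone, C8-C4 reaches half of its change at 40% of the stretch of the path in which the bonds change, and C7-C5 reaches half of its change at 60% of that stretch. At the transition state, C8-C4 is further along than C7-C5. The blind forecast that the path would run in one stage holds: along the path the bonds change in one stage.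

Look once more at C8-C4 and C7-C5. 97% of the way along the stretch of the path in which the bonds change, the electronic energy at B3LYP-D3(BJ)/def2-SVP in the gas phase lies 10.8 kcal/mol above the minimum at the reactant end of the path; C8-C4 measures 1.58 Å (bond order 0.94), C7-C5 measures 2.57 Å (0.07).

From the point at 97% of that stretch the energy has 10.8 kcal/mol yet to fall to the minimum at the product end of the path. Next comes a reaction energy of 0.0 kcal/mol between the minima at the two ends of the path, in electronic energy at B3LYP-D3(BJ)/def2-SVP in the gas phase.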